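`C1CCN([C:3](=[CH2:1])/[CH:4]=[CH:6]\[CH3:2])C1`

Question: for the shift of H2 from C2 to C1 in `[CH2:1]=[C:3](/[CH:4]=[CH:6]\[CH3:2])N1CCCC1`, giving `C=C/C=C(\C)N1CCCC1`, how high is the barrier, how long are the two bonds to the moving hydrogen at the saddle point, and where on the way does that saddle point lie?

The forecaster thought at once of a hydrogen that wanders along a conjugated chain. The drawn structures show what has to happen. H2 sits on the methyl carbon C2, and the H2-C2 bond breaks. The methylene carbon C1 stands at the other end of the chain, and the H2-C1 bond forms. Between these ends the chain runs through C3, C4 and C6. C3-C1 drops to a single bond, C4-C3 rises to a double bond, C6-C4 drops to a single bond, and C2-C6 rises to a double bond. The pyrrolidine nitrogen is bonded to C3, the carbon next to C1 in the chain, and it stays there. The labelled reaction is `C1CCN([C:3](=[CH2:1])/[CH:4]=[CH:6]\[CH3:2])C1>>C1CCN(/[C:3]([CH3:1])=[CH:4]/[CH:6]=[CH2:2])C1`.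

The forecaster reasoned that the cis double bond between C4 and C6 would keep the methyl group and the methylene end on the same side of the chain. It reasoned that the hydrogen could then pass over within a ring made of the five carbons and H2 itself. The forecaster pictured all the changes as happening in one act, and it expected no strong build-up of charge. To the forecaster the cost of the step would lie in bending the chain into that ring and in partly breaking the bond from carbon to hydrogen. The forecaster argued that C3 would carry only a small part of the shifting electron density, so the amino group should take only a limited amount off the barrier of an unsubstituted diene. From there it guessed a barrier somewhat under that of the simple dienes. The forecaster assumed that the two ends of the step would lie close in energy, so it expected a central transition state. The hydrogen should then stand about midway between C2 and C1, and the forecaster thought that the breaking bond would be the shorter of the two.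

Now the calculation, beginning with geometry. On the reactant side the optimised structure has an H2-C2 distance of 1.10 Å at the reactant end of the path. At the saddle point the same bond is stretched, with an H2-C2 distance of 1.42 Å at the transition state. On this bond, the forecast of 1.38 Å for H2-C2 came out 0.04 Å too short, which counts as a hit. The new bond is the next to ask about, and the saddle point shows an H2-C1 distance of 1.45 Å. The forecast of 1.43 Å for H2-C1 came out 0.02 Å too short, which counts as a hit. Once the hydrogen has arrived, the path closes with an H2-C1 distance of 1.10 Å at the product end of the path. The saddle point carries a single imaginary frequency of 1603i cm-1, and of the stretching of the two forming and breaking bonds in the imaginary mode, H2-C1 makes up 51%.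

How far have the bonds come by then? A word on the measures: the charges are IAO charges and the bond orders are of Wiberg's kind, in the IAO basis, at B3LYP-D3(BJ)/def2-SVP. The hydrogen is bound to both carbons, with a bond order of 0.47 for H2-C2 at the transition state and a bond order of 0.46 for H2-C1. Counted as progress, H2-C2 has made 51% of its change in bond order, and H2-C1 has made 48% of its change in bond order. The carbon chain at that point has a bond order of 1.35 for C2-C6, a bond order of 1.52 for C6-C4 and a bond order of 1.30 for C4-C3. The remaining link of the chain has a bond order of 1.29 for C3-C1. The whole set of changes comes with a synchronicity of 0.97 at the transition state. As to the place of the saddle point on the way, the blind forecast that the transition state would be central holds: this is a central transition state.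

The charge on the moving atom can be followed too: the calculation finds H2 with a charge of 0.14 e at the reactant end of the path and H2 with a charge of 0.15 e at the transition state.

What remains is the energy. For what comes next, energies are given in enthalpy at ωB97M-V/def2-TZVP//B3LYP-D3(BJ)/def2-SVP in the gas phase, unless something else is named, and a barrier is counted from the minimum at the reactant end of the path. The two ends of the path are separated by a reaction energy in enthalpy between the minima at the two ends of the path at ωB97M-V/def2-TZVP//B3LYP-D3(BJ)/def2-SVP in the gas phase that comes to 0.5 kcal/mol. A continuum around the molecule was tried as well: going from the gas phase to the SMD (solvation model based on density) continuum model of acetonitrile at B3LYP-D3(BJ)/def2-SVP, in electronic energy, moves the barrier, counted from the reactant at its lowest located minimum, by 0.3 kcal/mol, which counts as about the same. The geometry's own method yields a 27.8 kcal/mol barrier in enthalpy above the minimum at the reactant end of the path at B3LYP-D3(BJ)/def2-SVP in the gas phase. The climb from the reactant to the saddle point comes out as a 32.6 kcal/mol barrier in enthalpy above the minimum at the reactant end of the path at ωB97M-V/def2-TZVP//B3LYP-D3(BJ)/def2-SVP in the gas phase. Against that number, the blind forecast of 31.0 kcal/mol for the barrier in enthalpy above the minimum at the reactant end of the path at ωB97M-V/def2-TZVP//B3LYP-D3(BJ)/def2-SVP in the gas phase came out 1.6 kcal/mol too low, which counts as a hit.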